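`CO[c:5]1c(=O)o[cH:8][cH:7][cH:6]1.CO[C:1]#[C:3]C`

On the ring of the pyrone, C5 bears a methoxy group and stands next to the carbonyl carbon, while C8 bears a hydrogen and stands next to the ring oxygen. On the alkyne, C1 bears a methoxy group and C3 bears a methyl group. The reaction as drawn is `CO[c:5]1c(=O)o[cH:8][cH:7][cH:6]1.CO[C:1]#[C:3]C>>CO[C@:5]12C(=O)O[C@H:8]([CH:7]=[CH:6]1)[C:1](OC)=[C:3]2C`. As drawn, from left to right, this step is a Diels-Alder reaction of a 2-pyrone with an alkyne. Two bonds form in the same step, C5-C3 and C8-C1, and these four carbons are the reacting ends of the two partners.

From these groups the forecaster reasoned that the methoxy group on C1 would leave C3 as the electron-rich end of the alkyne and C1 as the electron-poor end. It thought C8 would be the most electrophilic site of the ring, while C5 would carry a donor. The forecaster argued that C3 meeting C5 and C1 meeting C8 would give neither new bond a good match. That mismatch, the loss of the ring's stabilization and the sluggishness of alkynes should give a barrier higher than a well-matched pair would have.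

The forecaster expected C5-C3 to close more slowly because it joins a carbon turning quaternary to a carbon carrying a methyl group. C8-C1 should have the easier way, with a hydrogen on C8 and the electrophilic site there. The forecaster concluded that C8-C1 would be the more advanced bond at the transition state and that C5-C3 would close later. Both should still form in one stage, with a single transition state and no intermediate. Given the high barrier and the rehybridization of the ring, the transition state should be central.

What follows is electronic energy at B3LYP-D3(BJ)/def2-SVP in the gas phase wherever nothing else is named, with each barrier counted from the complex of the two partners. The charges are IAO charges and the bond orders are of Wiberg's kind, in the IAO basis. The two bonds to watch are C5-C3 and C8-C1: at 3% of the stretch of the path in which the bonds change the electronic energy at B3LYP-D3(BJ)/def2-SVP in the gas phase is 15.8 kcal/mol above the complex of the two partners, with C5-C3 at 2.85 Å (bond order 0.03), C8-C1 at 2.44 Å (0.08).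

Where does the transition state lie? The transition state comes at 27% of the stretch of the path in which the bonds change. The blind forecast that the transition state would be central does not hold: judged by how far the bond changes have come at the transition state, 31% on average (under 40% early, over 60% late), the transition state is early; the per cent of the stretch says where it lies on the way, which is another measure.

How high is that transition state? The calculation gives a barrier in electronic energy above the complex of the two partners at ωB97M-V/def2-TZVP//B3LYP-D3(BJ)/def2-SVP in the gas phase that comes to 26.9 kcal/mol. Beside it stands a barrier in electronic energy above the complex of the two partners at B3LYP-D3(BJ)/def2-SVP in the gas phase that comes to 24.2 kcal/mol. The blind forecast of 29.0 kcal/mol for the barrier in electronic energy above the complex of the two partners at B3LYP-D3(BJ)/def2-SVP in the gas phase came out 4.8 kcal/mol too high.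

Do C8-C1 and C5-C3 change together, or one after the other? C8-C1 is half changed at 29% of the stretch of the path in which the bonds change, and C5-C3 is half changed at 59% of that stretch. The blind forecast that C8-C1 would change before C5-C3 along the path holds: along the path C5-C3 lags behind C8-C1. As for the shape of the path, the forecast that the path would run in one stage holds: the path runs in one stage.

Back at C5-C3 and C8-C1, at 98% of the stretch of the path in which the bonds change the electronic energy at B3LYP-D3(BJ)/def2-SVP in the gas phase is 13.4 kcal/mol below the complex of the two partners, with C5-C3 at 1.69 Å (bond order 0.84), C8-C1 at 1.53 Å (0.95). The point at 98% of that stretch is not the path's end: its energy stands 16.7 kcal/mol above the minimum at the product end of the path. The step has a reaction energy of -30.1 kcal/mol in electronic energy between the minima at the two ends of the path at B3LYP-D3(BJ)/def2-SVP in the gas phase.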